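`N/[N:2]=[C:7](\N)N[O:5][CH:1]=O`

Student: How high is the barrier of this formyl shift, and how much does the answer move when the level of theory is changed?

Tutor: Look at the ring of atoms in which the bonds change. At the saddle point the reacting atoms C1, N2, C7 and O5 form a ring of four atoms. The whole step, with labels, is `N/[N:2]=[C:7](\N)N[O:5][CH:1]=O>>N[N:2]([CH:1]=O)[C:7]1(N)N[O:5]1`.

Read the reactant `N/[N:2]=[C:7](\N)N[O:5][CH:1]=O` as it is drawn. C1 is the formyl carbon, and it hangs on the oxygen O5. That oxygen is bonded to a nitrogen, which in turn is bonded to C7. C7 carries an amino group and is double-bonded to N2, and N2 bears a further amino group.

Now the product `N[N:2]([CH:1]=O)[C:7]1(N)N[O:5]1`. The formyl group has left the oxygen and stands on the nitrogen: C1-O5 breaks and C1-N2 forms. The freed oxygen finds a new partner in the same step, and C7-O5 forms. C7 and O5 were already linked through the nitrogen between them, so a three-membered ring of carbon, nitrogen and oxygen closes in the product. The bond C7-N2 drops to a single bond.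

What do the structures leave open? How high is the saddle point above the reactant? How does the product compare with the reactant in energy? And how far does each number move when the same structures are handed to another level?

A convention comes before any energy: unless something else is named, an energy here is an electronic energy at B3LYP-D3(BJ)/def2-SVP in the gas phase, and a barrier is counted from the minimum at the reactant end of the path. This is also the level at which the saddle point and both minima were optimised; every other level is a single point on those structures.

For the climb at the geometry's own level, the calculation finds a barrier in electronic energy above the minimum at the reactant end of the path at B3LYP-D3(BJ)/def2-SVP in the gas phase that comes to 41.2 kcal/mol. Across the step stands a reaction energy of 16.0 kcal/mol in electronic energy between the minima at the two ends of the path at B3LYP-D3(BJ)/def2-SVP in the gas phase.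

Take the levels one after another, starting with the one whose name is closest to the geometry's own. It yields a barrier in electronic energy above the minimum at the reactant end of the path at B3LYP/def2-SVP//B3LYP-D3(BJ)/def2-SVP in the gas phase that comes to 42.6 kcal/mol. As for the shift, set against B3LYP-D3(BJ)/def2-SVP, B3LYP/def2-SVP//B3LYP-D3(BJ)/def2-SVP raises the barrier, counted from the minimum at the reactant end of the path, by 1.4 kcal/mol, both in electronic energy in the gas phase. Its two minima are separated by a reaction energy of 16.7 kcal/mol in electronic energy between the minima at the two ends of the path at B3LYP/def2-SVP//B3LYP-D3(BJ)/def2-SVP in the gas phase.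

Next, a level with another functional and another basis set. Here the computed result is a barrier in electronic energy above the minimum at the reactant end of the path at M06-2X/def2-TZVP//B3LYP-D3(BJ)/def2-SVP in the gas phase that comes to 46.2 kcal/mol. In comparison, set against B3LYP-D3(BJ)/def2-SVP, M06-2X/def2-TZVP//B3LYP-D3(BJ)/def2-SVP raises the barrier, counted from the minimum at the reactant end of the path, by 5.0 kcal/mol, both in electronic energy in the gas phase. Between the ends of the path lies a reaction energy of 16.1 kcal/mol in electronic energy between the minima at the two ends of the path at M06-2X/def2-TZVP//B3LYP-D3(BJ)/def2-SVP in the gas phase.

One level remains. For the saddle point it returns a barrier in electronic energy above the minimum at the reactant end of the path at ωB97M-V/def2-TZVP//B3LYP-D3(BJ)/def2-SVP in the gas phase that comes to 42.7 kcal/mol. For the step as a whole it has a reaction energy of 15.8 kcal/mol in electronic energy between the minima at the two ends of the path at ωB97M-V/def2-TZVP//B3LYP-D3(BJ)/def2-SVP in the gas phase. Set against B3LYP-D3(BJ)/def2-SVP, ωB97M-V/def2-TZVP//B3LYP-D3(BJ)/def2-SVP raises the barrier, counted from the minimum at the reactant end of the path, by 1.5 kcal/mol, both in electronic energy in the gas phase.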